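`COc1ccc(-[n:6]2[n:8][cH:4][n:5][n:7]2)cc1`

Drawing first: a para-methoxyphenyl group sits on the ring nitrogen N6 and a hydrogen sits on the ring carbon C4, in `COc1ccc(-[n:6]2[n:8][cH:4][n:5][n:7]2)cc1>>COc1ccc([N-:6][N+:8]#[CH:4])cc1.[N:5]#[N:7]`. As drawn, from left to right, this step is a loss of dinitrogen from a 2-substituted tetrazole to a nitrile imine. The left side is one molecule, with a five-membered ring of four nitrogens and one carbon, and no formal charge anywhere. The two reacting ring nitrogens N5 and N7 are bonded to each other. N5 is also bonded to C4, and N7 is also bonded to N6. Those outer links are the two bonds that break: C4-N5 and N6-N7. The right side has two molecules. One is dinitrogen, made of N5 and N7 joined by a triple bond. The other is the open chain that carries the aryl group on N6, runs on through N8 and ends at C4, which keeps its hydrogen. Nothing new joins atoms that stood apart in the ring: C4-N8 and N5-N7 are ring links on the left and triple bonds on the right. N6 now bears a negative formal charge and N8 a positive one, and the chain is neutral overall. The two reaction energies told here are taken between the separate, relaxed molecules of the two sides, as the product side's energy less the reactant side's; throughout this class one molecule becomes two; a single level serves throughout, B3LYP-D3(BJ)/def2-SVP in the gas phase, for geometries and harmonic frequencies too. This step has an electronic reaction energy of 22.2 kcal/mol; with zero-point energy it stands at 16.5 kcal/mol: a correction of -5.7 kcal/mol. Zero-point energy is what vibrations hold even at absolute zero; one molecule ends as two, so some vibrations have turned into free motion, and the product side holds less zero-point energy. Over 8,144 computed steps of every class in which one molecule becomes two (up to 24 non-hydrogen atoms), the corrections have their median at -3.8 kcal/mol; -5.0 kcal/mol to -2.4 kcal/mol holds four in five; for any such step of a class not counted here: take 3.8 kcal/mol off its electronic reaction energy; margin 1.4 kcal/mol. For the 274 steps counted in this class alone the correction has a median of -5.2 kcal/mol and spans -5.4 kcal/mol to -4.8 kcal/mol in four cases of five; the step told here stands under that range. On a further step of the class the estimate of the reaction energy with zero-point energy is its electronic reaction energy less 5.2 kcal/mol, give or take 0.4 kcal/mol, as far as that range reaches from the median; it is the correction's spread that the margin measures: how accurate the reaction energy is at this level is another matter. Worked on this step, the rule by the count of molecules gives 18.4 kcal/mol; computed: 16.5 kcal/mol; 1.9 kcal/mol apart, outside the count's margin of 1.4 kcal/mol. The class's rule on this step: 22.2 kcal/mol less 5.2 kcal/mol gives 17.0 kcal/mol, 0.5 kcal/mol from the computed 16.5 kcal/mol, outside the class's margin of 0.4 kcal/mol; on this step the class's rule is the closer of the two.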